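`Cc1cc(O[Si](C)(C)C)c[c:9]([N:3]=[N+:1]=[N-:8])[n:7]1`

In the reactant, the ring carbon C9 carries the azide group through N3, and the ring nitrogen N7 stands directly next to C9. The other neighbour of N7 is the ring carbon with the methyl group, and the trimethylsilyloxy group stands on the carbon across the six-membered ring from N7. The azide chain runs from N3 through N1 to N8, with a formal positive charge on N1 and a formal negative charge on N8. As drawn, the step runs `Cc1cc(O[Si](C)(C)C)c[c:9]([N:3]=[N+:1]=[N-:8])[n:7]1>>Cc1cc(O[Si](C)(C)C)c[c:9]2[n:3][n:1][n:8][n:7]12`. As drawn, from left to right, this step is an azide-tetrazole ring closure. The new bond is N7-N8, which joins the ring nitrogen to the end of the azide chain. It closes a five-membered ring of C9, N3, N1, N8 and N7, and this ring shares C9 and N7 with the six-membered ring. The saddle point and the minima on both sides were optimised at B3LYP-D3(BJ)/def2-SVP, and each other level in this paragraph is a single point on those geometries. How high is the barrier of this step, what is its reaction energy, and how far do both numbers differ from level to level? Unless something else is named, an energy here is an electronic energy at B3LYP-D3(BJ)/def2-SVP in the gas phase and a barrier is counted from the reactant at its lowest located minimum. The geometry's own level assigns the saddle point a barrier that comes to 19.3 kcal/mol in electronic energy above the reactant at its lowest located minimum at B3LYP-D3(BJ)/def2-SVP in the gas phase. For the two ends of the step, the calculation finds a reaction energy of -0.5 kcal/mol in electronic energy between the reactant and the product, each at its lowest located minimum at B3LYP-D3(BJ)/def2-SVP in the gas phase. The next single point yields a barrier that comes to 19.6 kcal/mol in electronic energy above the reactant at its lowest located minimum at PBE0-D3(BJ)/def2-SVP//B3LYP-D3(BJ)/def2-SVP in the gas phase. Its energies for the two ends of the step come to a reaction energy of -4.8 kcal/mol in electronic energy between the reactant and the product, each at its lowest located minimum at PBE0-D3(BJ)/def2-SVP//B3LYP-D3(BJ)/def2-SVP in the gas phase. What does this mean for the barrier of the step? Set against B3LYP-D3(BJ)/def2-SVP, PBE0-D3(BJ)/def2-SVP//B3LYP-D3(BJ)/def2-SVP moves the barrier, counted from the reactant at its lowest located minimum, by 0.3 kcal/mol: the two values count as about the same; both barriers are in electronic energy in the gas phase. One further single point remains, and it yields a barrier that comes to 20.6 kcal/mol in electronic energy above the reactant at its lowest located minimum at ωB97X-D/def2-SVP//B3LYP-D3(BJ)/def2-SVP in the gas phase. The two ends of the step then stand apart by a reaction energy of -4.6 kcal/mol in electronic energy between the reactant and the product, each at its lowest located minimum at ωB97X-D/def2-SVP//B3LYP-D3(BJ)/def2-SVP in the gas phase. Set against B3LYP-D3(BJ)/def2-SVP, ωB97X-D/def2-SVP//B3LYP-D3(BJ)/def2-SVP raises the barrier, counted from the reactant at its lowest located minimum, by 1.3 kcal/mol; both barriers are in electronic energy in the gas phase.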